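`C[Si](C)(C)C/[N:9]=[C:3](\C)[O:6][C:8](C)=O>>C[Si](C)(C)C[N:9]([C:8](C)=O)[C:3](C)=[O:6]`

`COC/[N:9]=[C:3](\C)[O:6][C:8](C)=O>>COC[N:9]([C:3](C)=[O:6])[C:8](C)=O`

As drawn, from left to right, either reaction is a Mumm rearrangement.

What stays the same in both reactions is the reacting core. Each starting molecule is an isoimide: C3 carries a methyl group, is double-bonded to N9 and singly bonded to O6, and O6 carries an acetyl group through its carbonyl carbon C8. In both reactions this acetyl group is transferred from oxygen to nitrogen. The N9-C8 bond forms and the O6-C8 bond breaks. C3-O6 rises to a double bond, and C3-N9 drops to a single bond. The one group that is changed is the substituent on N9, the atom that receives the new bond to C8. In the (trimethylsilyl)methyl member, N9 bears a methylene carbon joined to a silicon atom with three methyl groups. In the methoxymethyl member, N9 bears a methylene carbon joined to the oxygen of a methoxy group. The silicon atom and the ether oxygen thus stand one atom away from N9, with the methylene carbon between. Each product is an imide: N9 carries two acetyl groups, one built on C8 and one on C3, whose carbonyl oxygen is O6, and the changed group remains on N9.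

At 1.0 kcal/mol or less a gap counts as too close to call; no structure is optimised anew for the other kind of energy: geometries and harmonic frequencies are those of B3LYP-D3(BJ)/def2-SVP; for either member a barrier is the height above the reactant at its lowest located minimum; the level and the medium stay the same throughout: B3LYP-D3(BJ)/def2-SVP, in the gas phase; the free energies are for 298.15 K, each molecule taken as an ideal gas at 1 atm. In electronic energy the calculation gives 19.0 kcal/mol for the (trimethylsilyl)methyl member and 16.4 kcal/mol for the methoxymethyl member; the gap is 2.6 kcal/mol, and the lower barrier is the methoxymethyl member's. In free energy, the (trimethylsilyl)methyl member has a barrier of 19.3 kcal/mol and the methoxymethyl member one of 17.1 kcal/mol; between the two lies a gap of 2.2 kcal/mol, the methoxymethyl member being the lower. The change from electronic energy to free energy moves the (trimethylsilyl)methyl member's barrier by +0.3 kcal/mol and the methoxymethyl member's by +0.7 kcal/mol; the methoxymethyl member's barrier less the (trimethylsilyl)methyl member's makes a gap of -2.6 kcal/mol before the change and of -2.2 kcal/mol after, a move of 0.4 kcal/mol. Taking the counted pairs of the class together, 141 pairs of 117 reactions, 0.3 kcal/mol is the median size of a barrier's move and 0.3 kcal/mol that of a gap's; eight of ten gaps move by 0.6 kcal/mol or less; of the 74 pairs whose gap is called in electronic energy, the order in free energy is the same in 69, the reverse in none and too close to call in 5; the count takes in this pair too. Where a further pair of the class comes in, the gap in electronic energy carries over to free energy as it is, within 0.6 kcal/mol in eight cases of ten; the barriers themselves move no further in this class: 0.3 kcal/mol in the median against 0.3 kcal/mol; these numbers leave aside how near the harmonic treatment comes to the truth. Worked on this pair: a move of 0.4 kcal/mol, within the allowance of 0.6 kcal/mol; and the order stands: the lower barrier is the methoxymethyl member's in electronic energy and in free energy.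

How often such an estimate holds was counted on some computed cases of the class; for further cases it may hold less often.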